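Exam question: for the step `C(=O)(N(C[CH:7]=[CH2:5])c1c([nH]cc([c:1]1)-c1ccncc1)=O)CN>>[nH]1c(=O)c2[c:1]([CH2:5][CH:7]CN2C(=O)CN)c(c1)-c1ccncc1`, which bonds change, how long are they at the transition state, how high is the barrier and where does the step end?

The radical centre C1 is a carbon of the pyridone ring. One ring neighbour of C1 bears the pyridyl group, and the other bears the amide nitrogen. That nitrogen carries an aminoacetyl group and the allyl group. In the allyl group, C7 bears one hydrogen and the methylene link to nitrogen, and it is doubly bonded to the terminal methylene carbon C5.

The step is a closure of a six-membered ring by an aryl radical onto an allyl group.

Comparing the two drawn sides, C5-C1 forms as a new bond. C5-C7 becomes single. The unpaired electron is drawn on C1 in the reactant and on C7 in the product. The new ring holds the amide nitrogen, its methylene neighbour, C7, C5, C1 and the ring carbon bearing that nitrogen.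

How long are these two bonds at the saddle point? The computed structure has C5-C1 measuring 2.32 Å in the transition structure and C5-C7 measuring 1.35 Å at the transition state. For C5-C7 on the two sides of the step, the calculation shows C5-C7 measuring 1.32 Å at the reactant end and C5-C7 measuring 1.49 Å at the path's product end. The closed ring has C5-C1 of length 1.51 Å at the path's end.

The energies come next: energies are gas-phase free energy (298 K and 1 atm, low modes treated after Grimme), counted from the reactant-side minimum. Both energies and geometries come from the neural network potential OrbMol v2.

How high is the barrier? The computation yields a barrier of 4.2 kcal/mol. A single starting conformer underlies the barrier.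

Where does the step end? The computed closure has a reaction energy of -35.1 kcal/mol from one end of the path to the other. The potential approximates ωB97M-V/def2-TZVPD.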